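Bonds to make and break in `[CH:5]#[N+:2][NH-:1].c1ccc(C[C:3]#[CH:4])nc1>>c1ccc(C[c:3]2[cH:5][n:2][nH:1][cH:4]2)nc1`: C5-C3 and N1-C4 form, and nothing is drawn as breaking outright. C5-N2 and C3-C4 are triple bonds on the left and ring bonds on the right. Reading the partners off the drawing: the small molecule is a three-atom chain, C5 at one end, N2 in the middle with the formal plus charge, and N1 at the other end with the formal minus charge and its hydrogen. The other molecule has a terminal alkyne, C4 carrying the hydrogen and C3 carrying the methylene link to the pyridine ring. C5 bonds to C3, N1 bonds to C4, and the ring closes. The product ring has five atoms, N1, N2, C5, C3 and C4, with the formal charges gone and the methylene link still on C3.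

The step drawn here, read from left to right, is a 1,3-dipolar cycloaddition of a nitrile imine to an alkyne.

The saddle point and the minima on both sides were optimised at B3LYP-D3(BJ)/def2-SVP, in gas phase. Every other level here is a single point on those structures. Two questions for later me: how high is the saddle point, and how far does that number differ from level to level?

From here on, unless something else is named, barriers are counted from the separated molecules and given in electronic energy, in the gas phase, at B3LYP-D3(BJ)/def2-SVP. The calculation puts the climb at a 6.7 kcal/mol barrier at B3LYP-D3(BJ)/def2-SVP in the gas phase, in electronic energy, above the separated molecules. For the whole step, left to right, there is a -109.1 kcal/mol reaction energy at B3LYP-D3(BJ)/def2-SVP in the gas phase, in electronic energy, between the separate, relaxed molecules of the two sides.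

Now the basis set, with single points at B3LYP-D3(BJ)/def2-TZVP. This step comes out with a 9.0 kcal/mol barrier at B3LYP-D3(BJ)/def2-TZVP//B3LYP-D3(BJ)/def2-SVP in the gas phase, in electronic energy, above the separated molecules. Set against B3LYP-D3(BJ)/def2-SVP, B3LYP-D3(BJ)/def2-TZVP//B3LYP-D3(BJ)/def2-SVP raises the barrier, counted from the separated molecules, by 2.3 kcal/mol; both barriers are in electronic energy in the gas phase. On the energy of the whole step, this single point gives a -100.7 kcal/mol reaction energy at B3LYP-D3(BJ)/def2-TZVP//B3LYP-D3(BJ)/def2-SVP in the gas phase, in electronic energy, between the separate, relaxed molecules of the two sides.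

Then a different functional, with single points at PBE0-D3(BJ)/def2-SVP. Here the climb is a 6.3 kcal/mol barrier at PBE0-D3(BJ)/def2-SVP//B3LYP-D3(BJ)/def2-SVP in the gas phase, in electronic energy, above the separated molecules, and the whole step carries a -120.1 kcal/mol reaction energy at PBE0-D3(BJ)/def2-SVP//B3LYP-D3(BJ)/def2-SVP in the gas phase, in electronic energy, between the separate, relaxed molecules of the two sides. Set against B3LYP-D3(BJ)/def2-SVP, PBE0-D3(BJ)/def2-SVP//B3LYP-D3(BJ)/def2-SVP moves the barrier, counted from the separated molecules, by 0.4 kcal/mol: the two values count as about the same; both barriers are in electronic energy in the gas phase.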